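The ring in which the bonds change has five atoms, and the drawn reaction names them: `CC(=O)[N-:9]/[N+:8](C)=[N:5]/C.C[C:7]([N+](=O)[O-])=[CH2:4]>>CC(=O)[N:9]1[N:8](C)[N:5](C)[CH2:4][C@@:7]1(C)[N+](=O)[O-]`. The step drawn here, read from left to right, is a 1,3-dipolar cycloaddition of an azimine to an alkene. Partner A is `C/[N:5]=[N+:8](\C)[N-:9]C(C)=O`, which bears N5, N8 and N9, and partner B is `[CH2:4]=[C:7](C)[N+](=O)[O-]`, which bears C4 and C7.

What does the drawing itself demand? N5-C4 forms and N9-C7 forms. N5-N8 drops to a single bond, and C4-C7 drops to a single bond. What sits on these atoms? N9 carries the acetyl group and a negative formal charge, N8 carries a methyl group and a positive formal charge, and N5 carries a methyl group. C7 carries a methyl group and the nitro group, whereas C4 is a methylene end.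

The drawing leaves several things open. Does the path stop at an intermediate, or do both new bonds arise in one passage? If they share a passage, do they keep pace? Which partner gives electrons? What does the climb cost, and where does it end?

Take the path itself to begin with. The path has a single stage. What does its saddle point look like? The optimised structure has N5-C4 at 1.88 Å and N9-C7 at 2.38 Å at the transition state. For scale, the ring product has N5-C4 at 1.44 Å at the product end of the path and N9-C7 at 1.44 Å.

A distance is one witness, and a careful reader asks for a second. Charges are IAO charges and bond orders are Wiberg bond orders in the IAO basis, at B3LYP-D3(BJ)/def2-SVP. The saddle point carries N5-C4 with a bond order of 0.52 at the transition state and N9-C7 with a bond order of 0.21. How far has each new bond travelled? N5-C4 has covered 52% of the way to its product bond order, and N9-C7 has covered 20% of the way to its product bond order. Along the path N9-C7 lags behind N5-C4. And the bonds already present in the partners? The calculation finds N5-N8 with a bond order of 1.28 at the transition state, C4-C7 with a bond order of 1.38 and N8-N9 with a bond order of 1.31.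

What makes up the motion across this point? The optimised structure has a single imaginary frequency of 398i cm-1, and N5-C4 makes up 89% of the stretching of the two forming bonds in the imaginary mode. Where does the point lie between the two ends? The saddle point is early.

Has charge moved between the partners by then? Partner A has given up 0.10 e of charge at the transition state, and partner B has taken up 0.10 e of charge at the transition state.

Only now comes the question of height. Energies are given in electronic energy at M06-2X/def2-TZVP//B3LYP-D3(BJ)/def2-SVP in the gas phase, unless something else is named, and a barrier is counted from the complex of the two partners. This step's numbers are for its exo transition state. The calculation gives a 21.6 kcal/mol barrier in electronic energy above the complex of the two partners at M06-2X/def2-TZVP//B3LYP-D3(BJ)/def2-SVP in the gas phase. What does it cost to bend each partner into shape? The electronic distortion energy of partner A at B3LYP-D3(BJ)/def2-SVP in the gas phase, 6.6 kcal/mol, is smaller than that of partner B, 11.8 kcal/mol. And where does the step end? The path closes with a reaction energy of -27.4 kcal/mol in electronic energy between the minima at the two ends of the path at M06-2X/def2-TZVP//B3LYP-D3(BJ)/def2-SVP in the gas phase.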